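`CC(=O)/[CH:1]=[N+:6](/C)[O-:5].FC(F)(F)[C:9]#[CH:4]`

The reacting atoms close a ring of five: C1, N6 and O5 of the nitrone `CC(=O)/[CH:1]=[N+:6](/C)[O-:5]`, and C4 and C9 of the alkyne `FC(F)(F)[C:9]#[CH:4]`. In the nitrone, C1 carries the acetyl group and is drawn with a double bond to N6, which bears a methyl group and a formal positive charge; O5 holds the formal negative charge. In the alkyne, C9 carries the trifluoromethyl group and C4 is the end with the hydrogen atom. The product `CC(=O)[C@@H:1]1[N:6](C)[O:5][C:9](C(F)(F)F)=[CH:4]1` is a five-membered heterocycle. Two new bonds are needed for it: C1-C4 forms, and O5-C9 forms. Within the partners, C1-N6 drops to a single bond and C4-C9 drops to a double bond. The whole change reads `CC(=O)/[CH:1]=[N+:6](/C)[O-:5].FC(F)(F)[C:9]#[CH:4]>>CC(=O)[C@@H:1]1[N:6](C)[O:5][C:9](C(F)(F)F)=[CH:4]1`, and the transition state has the acetyl carbonyl group s-trans to the reacting C1-N6 double bond.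

The drawn structures leave several things open. Do the bonds change in one stage or in several? Where on the path does the transition state lie? How high is the barrier? How long are the two new bonds at either end of the stretch in which the bonds change?

Two conventions come before the numbers. For the energies, what follows is electronic energy at B3LYP-D3(BJ)/def2-SVP in the gas phase wherever nothing else is named, with each barrier counted from the complex of the two partners. For the bonds, by bond order is meant the Wiberg bond order in the IAO basis.

The walk starts at the reactant end, where the distances from C1 to C4 and from O5 to C9 are the things to look at. In the calculation, at 3% of the stretch of the path in which the bonds change the electronic energy at B3LYP-D3(BJ)/def2-SVP in the gas phase is 4.8 kcal/mol above the complex of the two partners, with C1-C4 at 2.67 Å (bond order 0.06), O5-C9 at 2.46 Å (0.07).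

The next matter is the shape of the path beyond this point. According to the computed bond orders, along the path the bonds change in one stage. For the carbon-carbon bond, C1-C4 is half changed at 54% of the stretch of the path in which the bonds change. For the carbon-oxygen bond, O5-C9 is half changed at 59% of that stretch.

Now the top of the profile is sought. On the computed path, the transition state comes at 43% of that stretch. As to its character, judged by how far the bond changes have come, the transition state is early. The geometry there is the one to keep in mind for the five-atom ring: at 43% of the stretch of the path in which the bonds change the electronic energy at B3LYP-D3(BJ)/def2-SVP in the gas phase is 12.4 kcal/mol above the complex of the two partners, with C1-C4 at 2.19 Å (bond order 0.33), O5-C9 at 2.07 Å (0.32). The height of this point is a 12.4 kcal/mol barrier in electronic energy above the complex of the two partners at B3LYP-D3(BJ)/def2-SVP in the gas phase. A single-point energy on the same geometries yields a 13.4 kcal/mol barrier in electronic energy above the complex of the two partners at ωB97M-V/def2-TZVP//B3LYP-D3(BJ)/def2-SVP in the gas phase.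

What remains is the product end, where the two contacts are to be read again as bonds of the heterocycle. Close to the end of the walk, at 96% of the stretch of the path in which the bonds change the electronic energy at B3LYP-D3(BJ)/def2-SVP in the gas phase is 29.0 kcal/mol below the complex of the two partners, with C1-C4 at 1.58 Å (bond order 0.94), O5-C9 at 1.46 Å (0.97).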